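Let us put the step on the board: `F[c:8]1nc[cH:1][n:4][n:7]1.FC(F)(F)c1ccc(C[C:3]#[CH:5])cc1>>FC(F)(F)c1ccc(C[c:3]2[c:8](F)nc[cH:1][cH:5]2)cc1.[N:4]#[N:7]`. We have to make C8-C3 and C1-C5, and we have to break C8-N7 and N4-C1. Partner A is `F[c:8]1nc[cH:1][n:4][n:7]1`, which bears C1, N4, N7 and C8, and partner B is `[CH:5]#[C:3]Cc1ccc(C(F)(F)F)cc1`, which bears C3 and C5. The step drawn here, read from left to right, is a Diels-Alder reaction of a triazine or pyridazine with an alkyne in which dinitrogen leaves in the same kinetic step. From the saddle point the path followed at this level leads down to the aromatic ring and dinitrogen and passes the bicyclic adduct's geometry without stopping at a minimum.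

Now let us read what sits on the reacting atoms. In the six-membered ring of partner A, C8 bears the fluorine and is bonded to N7, while C1 bears a hydrogen and is bonded to N4. In partner B, C3 bears the methylene group that links it to a benzene ring with a trifluoromethyl group, and C5 bears a hydrogen. Each new bond therefore joins a different pair of ends. This leaves us with some open questions. Which partner gives electrons? Does C8-C3 keep pace with C1-C5? Do the ring bonds start to go while the new bonds are still forming?

We begin with the frontier orbitals, the place to look for the direction of electron flow: the gap from the HOMO of partner B to the LUMO of partner A at B3LYP-D3(BJ)/def2-SVP, 4.6 eV, is smaller than the gap from the HOMO of partner A to the LUMO of partner B at B3LYP-D3(BJ)/def2-SVP, 6.0 eV.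

Next we turn to the saddle point. The optimised structure has 2.24 Å for C8-C3 and 2.10 Å for C1-C5 and 1.37 Å for C8-N7 and 1.38 Å for N4-C1 at the transition state. For the two ring bonds, the starting values are a C8-N7 distance of 1.32 Å at the reactant end of the path and an N4-C1 distance of 1.33 Å.

How far has each bond come? Here by bond order is meant the Wiberg bond order in the IAO basis, by charge the IAO charge, at B3LYP-D3(BJ)/def2-SVP. C8-C3 has made 22% of its change in bond order at the transition state, and C1-C5 has made 27% of its change in bond order. C8-N7 has made 13% of its change in bond order, and N4-C1 has made 16% of its change in bond order. At the transition state, C1-C5 and C8-C3 are about equally far along, and at the transition state, N4-C1 and C8-N7 are about equally far along. On average the four forming and breaking bonds stand at 20% of their change in bond order at the transition state, and this is an early transition state.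

What about the two bonds that stay in place? C3-C5 is drawn as a triple bond in partner B, and N7-N4 becomes the triple bond of dinitrogen. The calculation puts them at a bond order of 2.44 for C3-C5 at the transition state and a bond order of 1.60 for N7-N4.

Now the sequence of events. As we trace the reaction, along the path C8-C3 changes before C8-N7, and along the path N4-C1 lags behind C1-C5. Along the path N4-C1 and C8-N7 change together. The path runs in two stages through a single transition state, with no minimum between them. The saddle point has a synchronicity of 0.83 at the transition state.

How high is the climb to reach it? Unless something else is named, barriers are counted from the complex of the two partners and given in electronic energy, in the gas phase, at ωB97M-V/def2-TZVP//B3LYP-D3(BJ)/def2-SVP. The climb comes out as a 27.7 kcal/mol barrier at ωB97M-V/def2-TZVP//B3LYP-D3(BJ)/def2-SVP in the gas phase, in electronic energy, above the complex of the two partners.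

And where does the step end? The step closes with a reaction energy of -100.0 kcal/mol at ωB97M-V/def2-TZVP//B3LYP-D3(BJ)/def2-SVP in the gas phase, in electronic energy, between the minima at the two ends of the path.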